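Trifluoromethyl member: `CC(=O)/[CH:1]=[N+:7](\C)[CH2-:4].FC(F)(F)[C:8]#[CH:3]>>CC(=O)[C@@H:1]1[N:7](C)[CH2:4][CH:3]=[C:8]1C(F)(F)F`

3-pyridyl member: `C/[N+:7]([CH2-:4])=[CH:1]\[C:9](C)=O.c1cncc([C:8]#[CH:3])c1>>C[N:7]1[CH2:4][CH:3]=[C:8](c2cccnc2)[C@@H:1]1[C:9](C)=O`

Taken from left to right as drawn, the one reaction is a 1,3-dipolar cycloaddition of an azomethine ylide to an alkyne and so is the other.

One change separates the two: the group on C8 is a trifluoromethyl group in the trifluoromethyl member and a 3-pyridyl group, attached through a ring carbon, in the 3-pyridyl member.

Left-hand side in both members, two molecules. One is the ylide: N7 carries a positive formal charge and a methyl group, C4 is a methylene end with a negative formal charge, and C1 carries an acetyl group and is double-bonded to N7. The other is a terminal alkyne: C8 and C3 are joined by a triple bond, with a hydrogen on C3 and the varied group on C8.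

Right-hand side, one neutral molecule with a five-membered ring that holds one nitrogen. The ring runs through C1, N7, C4, C3 and C8.

New on the right: the bonds C1-C8 and C4-C3. Gone on the right: no two bonded atoms come apart, but C8-C3 is now a double bond in place of the triple bond, the double bond at N7 is now a single bond, and both formal charges have disappeared.

The varied group sits directly on C8 on both sides, on an atom whose bonds change: an alkyne carbon on the left, a ring carbon of the double bond on the right.

Reactants and products keep the structures optimised at B3LYP-D3(BJ)/def2-SVP, at whichever level their energy is computed; what is compared throughout is the electronic reaction energy in the gas phase; lower means further towards the negative; at 1.0 kcal/mol or less apart, two reaction energies are too close to call; a reaction energy is, for both members, the difference between the separate, relaxed molecules of the two sides, left-hand side subtracted from right-hand side.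

Taken at B3LYP-D3(BJ)/def2-SVP, the reaction energy is -78.8 kcal/mol in the trifluoromethyl member's case and -72.4 kcal/mol in the 3-pyridyl member's; the trifluoromethyl member's reaction energy is the lower of the two, by 6.4 kcal/mol.

At ωB97M-V/def2-TZVP the reaction energy of the trifluoromethyl member is -81.9 kcal/mol and that of the 3-pyridyl member -76.2 kcal/mol: the trifluoromethyl member is lower in reaction energy by 5.7 kcal/mol.

Run the 3-pyridyl member's reaction forwards and the trifluoromethyl member's backwards, on paper: the energy of that exchange is the 3-pyridyl member's reaction energy less the trifluoromethyl member's.

The shifts from B3LYP-D3(BJ)/def2-SVP to ωB97M-V/def2-TZVP are -3.1 kcal/mol (the trifluoromethyl member) and -3.8 kcal/mol (the 3-pyridyl member); with its sign, the difference is +6.4 kcal/mol before and +5.7 kcal/mol after the change, 0.7 kcal/mol apart.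

The count for this class covers 545 pairs built from 374 reactions: a pair's difference changes by a median of 0.8 kcal/mol, against 3.6 kcal/mol for a reaction energy alone, both as sizes; in eight pairs out of ten the change is 1.9 kcal/mol or less; for the 468 pairs that can be ranked at B3LYP-D3(BJ)/def2-SVP, the ranking at ωB97M-V/def2-TZVP is the same in 447, reversed in none and too close to call in 21; that count includes this pair.

For one more pair from the class, no correction is applied: the difference at B3LYP-D3(BJ)/def2-SVP is taken over at ωB97M-V/def2-TZVP, and eight times out of ten that misses by 1.9 kcal/mol or less; of the 468 ranked pairs the ranking survives in 447; for a single reaction energy the median shift is 3.6 kcal/mol, two times the difference's 0.8 kcal/mol or more; the accuracy of either level is not what these counts test.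

Held against that rule, this pair's difference changes by 0.7 kcal/mol, within the rule's 1.9 kcal/mol; the ranking is the same both times: the trifluoromethyl member lies lower at B3LYP-D3(BJ)/def2-SVP and at ωB97M-V/def2-TZVP.

How often such an estimate holds was counted on some computed cases of the class; for further cases it may hold less often.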